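A: The bonds to make and break come off the drawing: `C[C:2](/[CH:1]=[CH:8]\[CH:6]=[C:10](\CC#N)[CH:11]=[CH2:5])=[CH2:3]>>C/[C:2]1=[CH:1]/[CH:8]=[CH:6]\[C:10](CC#N)=[CH:11]/[CH2:5][CH2:3]1`. C5-C3 forms, and no bond breaks.

B: And the rest of the chain?

A: C2-C3, C8-C1, C10-C6 and C5-C11 drop to single bonds. C1-C2, C6-C8 and C11-C10 rise to double bonds.

B: What sits on the atoms that join, and next to them?

A: C3 and C5 are both methylene ends and carry no substituent. A methyl group stands on C2, and a cyanomethyl group stands on C10. The ring in `C/C1=C/C=C\C(CC#N)=C/CC1` has eight members.

B: What class of step is this?

A: As drawn, from left to right, this step is an 8 pi electrocyclic ring closure of an octatetraene. The barrier is counted from the lowest conformer of the tetraene; the reactant end of the computed path is a coiled form of the chain that lies above that conformer, so a height counted from that end is smaller and is not the barrier of the reaction.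

B: How close are C5 and C3 at the saddle point?

A: The optimised structure has a C5-C3 distance of 2.33 Å at the transition state, set beside a C5-C3 distance of 1.53 Å at the product end of the path. By bond order is meant the Wiberg bond order in the IAO basis, by charge the IAO charge, at B3LYP-D3(BJ)/def2-SVP.

B: Then how far has C5-C3 come?

A: The calculation finds a C5-C3 bond order of 0.29 at the transition state, and C5-C3 has covered 26% of the way to its product bond order.

B: What about the two double bonds at the ends of the chain?

A: There the saddle point has a C2-C3 bond order of 1.53 and a C5-C11 bond order of 1.57.

B: And the bonds drawn single in the tetraene?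

A: Those three show a C1-C2 bond order of 1.29, a C11-C10 bond order of 1.30 and a C6-C8 bond order of 1.32.

B: Where does that place the saddle point between reactant and product?

A: This is an early transition state.

B: Does charge collect on either of the two joining ends?

A: One end has a charge of -0.25 e on C5 at the reactant end of the path and a charge of -0.24 e on C5 at the transition state. The other has a charge of -0.26 e on C3 at the reactant end of the path and a charge of -0.25 e on C3 at the transition state.

B: How high is the climb?

A: Unless the sentence names something else, read every energy as free energy (low modes after Grimme, 1 atm) at ωB97M-V/def2-TZVP on geometries from B3LYP-D3(BJ)/def2-SVP in the gas phase and every barrier as measured from the reactant at its lowest located minimum. The ring closure needs a barrier of 16.5 kcal/mol in free energy (low modes after Grimme, 1 atm) above the reactant at its lowest located minimum at ωB97M-V/def2-TZVP//B3LYP-D3(BJ)/def2-SVP in the gas phase.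

B: Where does the step end?

A: It ends with a reaction energy that comes to -14.2 kcal/mol in free energy (low modes after Grimme, 1 atm) between the reactant and the product, each at its lowest located minimum at ωB97M-V/def2-TZVP//B3LYP-D3(BJ)/def2-SVP in the gas phase.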